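`C[C:10]1=[C:6](C(F)F)[CH2:3][CH:5]=[CH:8][CH2:9]1`

A methyl group sits on C10 and a difluoromethyl group on C6, and these two ring carbons share a double bond. The ring has six members. C3 stands next to C6, C9 stands next to C10, and each of the two is a ring carbon with two hydrogens; the ones that will leave are called H3 on C3 and H9 on C9. The second double bond of the ring joins C5 and C8, so C3 and C9 sit across the ring from each other.

The step as drawn is `C[C:10]1=[C:6](C(F)F)[CH2:3][CH:5]=[CH:8][CH2:9]1>>C[c:10]1[c:6](C(F)F)[cH:3][cH:5][cH:8][cH:9]1.[H][H]`. The step drawn here, read from left to right, is a loss of dihydrogen from a cyclohexa-1,4-diene to an arene. H3-C3 and C9-H9 break, and H3-H9 forms. On the right the ring is an arene that still carries both groups, with dihydrogen set free.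

From these structures the forecaster expected one transition state and no intermediate. It reasoned that both carbon-hydrogen bonds would weaken along the same stretch of path in which the new bond grew. The forecaster judged that the methyl and difluoromethyl groups should alter the barrier only a little, since neither would take part directly. It argued that the main cost should be the breaking of two carbon-hydrogen bonds with only a partly formed new bond to pay for them. The forecaster reasoned that the energy gain from forming the arene would come mainly after the hydrogens had left, so the transition state should be central. It thought that the carbon-hydrogen cleavage should run ahead of the new bond, so that C9-H9 would change before H3-H9.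

Energies are given in electronic energy at B3LYP-D3(BJ)/def2-SVP in the gas phase, unless something else is named, and a barrier is counted from the minimum at the reactant end of the path. The charges are IAO charges and the bond orders are of Wiberg's kind, in the IAO basis.

Look at H3, H9 and the carbons that hold them. At 2% of the stretch of the path in which the bonds change the electronic energy at B3LYP-D3(BJ)/def2-SVP in the gas phase is 20.5 kcal/mol above the minimum at the reactant end of the path, with H3-H9 at 1.62 Å (bond order 0.04), H3-C3 at 1.15 Å (0.87), C9-H9 at 1.15 Å (0.86).

Where does the transition state lie on this stretch? The transition state lies at 36% of the stretch of the path in which the bonds change. And how far have the bonds moved there? The blind forecast that the transition state would be central holds: the three forming and breaking bonds have made 48% of their change in bond order at the transition state, on average: by that measure (under 40% early, over 60% late) it is central; where it lies on the way, in per cent of the stretch, is another measure.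

How high is the transition state? The climb comes out as a barrier of 49.4 kcal/mol in electronic energy above the minimum at the reactant end of the path at ωB97M-V/def2-TZVP//B3LYP-D3(BJ)/def2-SVP in the gas phase. Beside that stands a barrier of 45.8 kcal/mol in electronic energy above the minimum at the reactant end of the path at B3LYP-D3(BJ)/def2-SVP in the gas phase. The blind forecast of 44.0 kcal/mol for the barrier in electronic energy above the minimum at the reactant end of the path at B3LYP-D3(BJ)/def2-SVP in the gas phase came out 1.8 kcal/mol too low, which counts as a hit.

Do C9-H9 and H3-C3 change together or one after the other? Along the path C9-H9 and H3-C3 change together. And C9-H9 against H3-H9? The blind forecast that C9-H9 would change before H3-H9 along the path has the numbers leaning in its favour: the bond orders put C9-H9 slightly ahead, though not by enough on every measure for a firm call. As for the profile as a whole, the forecast that the path would run in one stage holds: the path runs in one stage.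

Back to H3-H9, H3-C3 and C9-H9 once more. At 50% of the stretch of the path in which the bonds change the electronic energy at B3LYP-D3(BJ)/def2-SVP in the gas phase is 42.5 kcal/mol above the minimum at the reactant end of the path, with H3-H9 at 0.89 Å (bond order 0.66), H3-C3 at 1.66 Å (0.25), C9-H9 at 1.66 Å (0.25). At 50% of that stretch the path is not yet at its end: the energy there lies 46.5 kcal/mol above the minimum at the product end of the path. The step has a reaction energy of -4.0 kcal/mol in electronic energy between the minima at the two ends of the path at B3LYP-D3(BJ)/def2-SVP in the gas phase.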